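`CC(C)(F)[C:9]#[CH:1].C[BH:6]C>>CC(C)(F)[C:9](=[CH2:1])[B:6](C)C`

`CC(C)(Br)[C:9]#[CH:1].C[BH:6]C>>CC(C)(Br)[C:9](=[CH2:1])[B:6](C)C`

One class holds both reactions shown: taken from left to right as drawn, either one is a hydroboration of an alkyne by a free monomeric borane, boron and hydrogen adding to one side over four centres.

In the fluoro member and the bromo member alike, the left-hand side holds one borane, with H6 and two methyl groups on B6, and one terminal alkyne, with its triple bond between C9 and C1. The right-hand side of each reaction is a single molecule, an alkene with B6 on C9 and the former H6 on C1. The bonds C9-B6 and C1-H6 are new on the right-hand side, and B6-H6 is gone; C9-C1, triple on the left-hand side, is drawn double on the right-hand side. The one group that is changed is the halogen: fluorine in the fluoro member, bromine in the bromo member. On both sides it sits on the carbon bonded to C9, an atom whose own bonds stay as drawn, and so it stands next to an atom whose bonds change.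

The four reaction energies are electronic energies, computed at B3LYP-D3(BJ)/def2-SVP; right-hand side less left-hand side, taken between the separate, relaxed molecules of the two sides: that is either member's reaction energy; the same structures, those optimised in the gas phase, are used in both media; lower means more negative or less positive, and a lower member is named only where the two differ by more than 1.0 kcal/mol.

The fluoro member has a reaction energy of -54.9 kcal/mol in the gas phase, the bromo member one of -52.6 kcal/mol; the two differ by 2.3 kcal/mol, with the fluoro member the lower.

In a conductor-like polarizable continuum model of toluene the reaction energy of the fluoro member is -53.7 kcal/mol and that of the bromo member -51.5 kcal/mol, so that the fluoro member lies 2.2 kcal/mol lower.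

Subtracting the fluoro member's reaction energy from the bromo member's gives the energy of a formal exchange: the bromo member's reaction forwards, the fluoro member's backwards.

The step from the gas phase to the conductor-like model of toluene changes the reaction energy of the fluoro member by +1.2 kcal/mol and that of the bromo member by +1.1 kcal/mol; the difference was +2.3 kcal/mol and becomes +2.2 kcal/mol: a change of 0.1 kcal/mol.

For this class the count runs over 90 pairs, which draw on 68 reactions: the median sizes are 1.1 kcal/mol for the shift of a reaction energy and 0.2 kcal/mol for the change of a difference; in eight pairs out of ten the change stays at 0.3 kcal/mol or less; ranking is possible in the gas phase for 57 pairs: in the conductor-like model of toluene the ranking comes out the same in 56, opposite in none, too close to call in 1; this pair was itself counted for the class.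

For a pair of the class that was not counted, the difference in the conductor-like model of toluene can be put equal to the one in the gas phase, a rule that is off by 0.3 kcal/mol or less eight times out of ten; the ranking is kept in 56 of 57 ranked pairs; single reaction energies are shifted at least twice as much, 1.1 kcal/mol against 0.2 kcal/mol in the median; the accuracy of the continuum model is not what these counts test.

The rule, applied to this pair, misses by 0.1 kcal/mol, within the 0.3 kcal/mol allowed; the ranking is the same both times: the fluoro member lies lower in the gas phase and in the conductor-like model of toluene.

How often such an estimate holds was counted on some computed cases of the class; for further cases it may hold less often.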